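Seeing `C/[C:8]([C:2]#N)=[CH:9]/[N:6](C)O>>C[N:6](O)[C:2]#N.C[C:8]#[CH:9]`, the forecaster pictured a four-center fragmentation in which the cyano group would move from carbon to nitrogen, while the enamine would be cut into an alkyne and a cyanamide.

The drawn reactant `C/[C:8]([C:2]#N)=[CH:9]/[N:6](C)O` carries a methyl group and the cyano group on C8. C9 bears one hydrogen, is joined to C8 by a double bond and to N6 by a single bond, and N6 bears a methyl group and a hydroxyl group. One molecule goes in and two come out, `C[N:6](O)[C:2]#N` and `[CH:9]#[C:8]C`. The new bond N6-C2 forms, C8-C2 breaks, N6-C9 breaks, and C8-C9 rises to a triple bond. The reacting atoms C8, C9, N6 and C2 make up a ring of four atoms. The cyano carbon C2 is the atom that changes partner, and N6 keeps its methyl and hydroxyl groups.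

The forecaster pictured the cyano carbon bridging between its old and new partners. The forecaster reasoned that a cyano group should be a good migrating group for such a shift, since its linear pi system could bond sideways to two centers at once. The forecaster argued that the step would take apart a conjugated push-pull enamine, and that it would turn a double bond into a triple bond in a small ring. The forecaster concluded that these costs should outweigh the help from the cyano group, and it guessed a figure for the barrier on that ground. The forecaster judged that the hydroxyl and methyl groups on N6 would be spectators that should leave this reasoning unchanged. The forecaster reasoned that the products should lie above the reactant, with conjugation lost and an alkyne formed. The forecaster concluded that the transition state should resemble the products and should therefore be late. N6-C9 was expected to be stretched well beyond its enamine length at that point. The new N6-C2 bond should already be fairly short, with the cyano group nearly transferred. The forecaster guessed a length for each of these two bonds on the same reasoning.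

The height of the climb is the opening question for the calculation. The level is M06-2X/def2-TZVP//B3LYP-D3(BJ)/def2-SVP in the gas phase and the energies are given in electronic energy, unless something else is named; a barrier is counted from the minimum at the reactant end of the path. For this fragmentation the calculation gives a barrier in electronic energy above the minimum at the reactant end of the path at M06-2X/def2-TZVP//B3LYP-D3(BJ)/def2-SVP in the gas phase that comes to 97.7 kcal/mol. The blind forecast of 55.0 kcal/mol for the barrier in electronic energy above the minimum at the reactant end of the path at M06-2X/def2-TZVP//B3LYP-D3(BJ)/def2-SVP in the gas phase came out 42.7 kcal/mol too low. The whole step carries a reaction energy of 44.8 kcal/mol in electronic energy between the minima at the two ends of the path at M06-2X/def2-TZVP//B3LYP-D3(BJ)/def2-SVP in the gas phase.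

The geometry at the top of the climb comes next. The path crosses it along a single imaginary frequency of 326i cm-1. C8-C2 makes up 52% of the stretching of the three forming and breaking bonds in the imaginary mode, and N6-C9 makes up 42% of the stretching of the three forming and breaking bonds in the imaginary mode. For the forming bond, N6-C2 makes up 6% of the stretching of the three forming and breaking bonds in the imaginary mode.

The bonds can now be taken one at a time, beginning with the link between nitrogen and the alkene carbon. Along the path this bond has an N6-C9 distance of 1.37 Å at the reactant end of the path and an N6-C9 distance of 2.24 Å at the transition state. The forecast of 1.78 Å for N6-C9 came out 0.46 Å too short. On the forming side, the path has an N6-C2 distance of 1.34 Å at the product end of the path and an N6-C2 distance of 1.49 Å at the transition state. The forecast of 2.00 Å for N6-C2 came out 0.51 Å too long. The old link of the cyano group comes with a C8-C2 distance of 1.43 Å at the reactant end of the path and a C8-C2 distance of 1.67 Å at the transition state.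

Bond orders give a second view of the same atoms. Bond orders are Wiberg bond orders in the IAO basis and charges are IAO charges, at B3LYP-D3(BJ)/def2-SVP. The computed structure has N6-C2 with a bond order of 0.88 at the transition state, C8-C2 with a bond order of 0.66 and N6-C9 with a bond order of 0.31. The bond order of N6-C9 at the transition state, 0.31, is smaller than that of C8-C2, 0.66. Within the carbon pair of the coming alkyne, the calculation has C8-C9 with a bond order of 2.16 at the transition state.

The carbon that gives up the cyano group and the carbon that gives up the nitrogen are the two ends of that alkyne. Their charges come with C8 with a charge of -0.12 e at the reactant end of the path and C8 with a charge of -0.01 e at the transition state. Beside these stand C9 with a charge of -0.01 e at the reactant end of the path and C9 with a charge of -0.14 e at the transition state.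

The remaining question is the position of the saddle point along the path. In terms of progress, N6-C2 has made 75% of its change in bond order, and C8-C2 has made 41% of its change in bond order. N6-C9 has made 74% of its change in bond order. At the transition state, N6-C2 and N6-C9 are about equally far along, and at the transition state, N6-C2 is further along than C8-C2. N6-C9 is further along than C8-C2 at the transition state. The measure of balance among these bonds is a synchronicity of 0.82 at the transition state. On average the three forming and breaking bonds stand at 63% of their change in bond order at the transition state. The blind forecast that the transition state would be late holds: this is a late transition state.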